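Which bonds have to be made and broken in `O=[N+]([O-])c1cccc(/[N:7]=[CH:6]/[O:2][c:1]2ccccc2)c1>>O=[N+]([O-])c1cccc([N:7]([CH:6]=[O:2])[c:1]2ccccc2)c1`? C1-N7 forms and C1-O2 breaks. The step drawn here, read from left to right, is a Chapman rearrangement.

What do you have on the left? The reactant `O=[N+]([O-])c1cccc(/[N:7]=[CH:6]/[O:2][c:1]2ccccc2)c1` is an aryl formimidate, and you can trace its reacting chain from C1 through O2 and C6 to N7. C1 is a carbon of an unsubstituted phenyl ring, and O2 is the one substituent on that ring. O2 has two single bonds, one to C1 and one to C6. C6 carries one hydrogen and a double bond to N7. N7 bears the other aryl ring. That ring has a nitro group meta to N7, drawn with a formal plus charge on its nitrogen and a formal minus charge on one of its oxygens. The nitro group stands outside the labelled atoms, and none of its bonds changes. Both six-membered rings stay intact as drawn.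

What happens to the two bonds between the ends of the chain? O2-C6 rises to a double bond, and C6-N7 drops to a single bond.

And what do you find on the right? The product `[O:2]=[CH:6][N:7]([c:1]1ccccc1)c1cccc([N+](=O)[O-])c1` is a formamide with the new C1-N7 bond: N7 now bears both aryl rings and C6, and C6 bears O2 as a carbonyl oxygen and keeps its one hydrogen. One molecule stands on each side, and the two are isomers.

Gas phase, electronic energies, barriers from the reactant at its lowest located minimum; the geometries come from B3LYP-D3(BJ)/def2-SVP. 46.7 kcal/mol at B3LYP/def2-SVP, 45.1 kcal/mol at B3LYP-D3(BJ)/def2-SVP: this step's barrier moves by -1.6 kcal/mol between the two. Over 117 steps of the class, computed alike, that change has a median of -0.3 kcal/mol; its middle eight tenths run from -1.6 kcal/mol to +0.2 kcal/mol: this step lies at the lower edge of that span. A small median move, -0.3 kcal/mol: what counts on a next step of this class computed alike is the allowance, 1.3 kcal/mol around the barrier at B3LYP/def2-SVP with the median added: it held in eight of ten or more of these steps. For this step too the sum came within the allowance: 46.4 kcal/mol, 1.3 kcal/mol from its barrier at B3LYP-D3(BJ)/def2-SVP; without the median added the miss is 1.6 kcal/mol; this step is itself among the 117 steps counted.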